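The question is how far along its path the saddle point of this step lies, and where that stands among the steps of its class.

In `COC[C@H:4]1[CH:6]=[CH:9][CH2:2]1>>COC/[CH:4]=[CH:6]/[CH:9]=[CH2:2]`, one group sits on a reacting atom: the methoxymethyl group on C4. Its methylene carbon is bonded directly to C4, and its ether oxygen is joined to that methylene carbon and to a methyl group. C4 also carries one hydrogen, and it is the one stereocentre of the reactant. C6, next to C4 in the ring, bears one hydrogen and nothing else; so does C9, its partner in the drawn double bond. C2 is a ring methylene with two hydrogens, bonded to C4 and C9.

The step drawn here, read from left to right, is an electrocyclic ring opening of a cyclobutene.

The reactant `COC[C@H:4]1[CH:6]=[CH:9][CH2:2]1` holds a four-membered carbon ring with one double bond and one side chain. The product `[CH2:2]=[CH:9]/[CH:6]=[CH:4]/COC` is an open chain of the same six carbons, one oxygen and ten hydrogens, so the two are isomers. Four bonds change. C4-C2 breaks, and the ring is gone with it. C4-C6, a single bond in the reactant, rises to a double bond. C9-C2 also rises to a double bond. C6-C9, the double bond of the reactant, drops to a single bond. No new bond forms between atoms that were apart: the four carbons stay linked in the sequence C4, C6, C9, C2.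

The product therefore has two double bonds joined by the single bond C6-C9. C2 ends the chain as a terminal methylene with its two hydrogens. C4 now stands at the other end of the diene with one hydrogen and the side chain, and the C4-C6 double bond is drawn trans, with the methoxymethyl group on one carbon and C9 on the other. C4 has three neighbours in the product, so the stereocentre of the reactant is gone. The methoxymethyl group keeps all its own bonds as drawn, and its oxygen takes part in none of the four changes. What remains is where the saddle point stands between these two structures, counted on the breaking bond C4-C2.

At B3LYP-D3(BJ)/def2-SVP in the gas phase: electronic energies, counted from the minimum at the reactant end of the path; a bond's progress is the share made of its change in Wiberg bond order between the path's two ends. The barrier comes to 34.0 kcal/mol, the reaction energy to -8.4 kcal/mol. The saddle point has C4-C2 at 2.14 Å (bond order 0.61). There the breaking bond has come 42% of its way; in its class, 210 steps computed alike, the median is 45% and eight of ten lie between 41% and 49%: this step lies at the lower edge of that span, within a point of its end. Halved at the median of their reaction energies, -9.5 kcal/mol, these steps show a median of 46% at the saddle points of the more downhill half and of 43% in the other half: 3 points apart, the more downhill half the further along, but step by step no tie bears it out (a correlation of +0.08 between reaction energy and progress): in this class the two halves do not part clearly; this step is of the less downhill half. Three classes computed alike, in the order of their median reaction energies, each with that median and with the median of how far the bonds have come at its saddle points: a 1,3-dipolar cycloaddition of an azomethine imine to an alkene, 120 steps: -37.5 kcal/mol, 31%; a [2+2] cycloaddition of a ketene with a carbonyl compound to a beta-lactone, 342 steps: -30.7 kcal/mol, 34%; this step's class, 210 steps: -9.5 kcal/mol, 45%. A next step of this step's class has 4 points to allow for around the class's median: eight of ten or more of its steps keep within that.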